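`CS[C:7](=[S:1])[O:4][CH2:3][CH2:5]c1ccoc1>>CS[C:7]([SH:1])=[O:4].c1cc([CH:5]=[CH2:3])co1`

`CS[C:7](=[S:1])[O:4][CH2:3][CH2:5]CC#N>>CS[C:7]([SH:1])=[O:4].N#CC[CH:5]=[CH2:3]`

The two reactions shown share their class: either one, taken from left to right as drawn, is a Chugaev elimination.

Same in both members: the named atoms S1, C7, O4, C3, C5 and H5, and each bond change among them, so I note those once. Left-hand side: one molecule, where C7 carries a methylthio group, a double bond to S1 and a single bond to O4. O4 is bonded to the methylene carbon C3, C3 to C5, and C5 holds H5 and the varied group. Right-hand side: two molecules. One holds C7 with its methylthio group, O4 and S1, with the former H5 now on S1. The other is an alkene, C3 and C5 being its double-bonded carbons. Between the two sides, H5-S1 forms, H5-C5 breaks and C3-O4 breaks. O4-C7 rises to a double bond, C7-S1 drops to a single bond, and C5-C3 rises to a double bond. The changed group stands on C5, an atom whose bonds change, on both sides. In the 3-furyl member, that group's ring carbon is bonded straight to C5. In the cyanomethyl member, a methylene carbon is bonded to C5, and the cyano group stands one atom further off.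

What is compared throughout is the electronic reaction energy at B3LYP-D3(BJ)/def2-SVP; the structures of reactants and products were optimised once, in the gas phase, and both media use them; reaction energies are ranked with their signs, the more negative being the lower, and not ranked at 1.0 kcal/mol or less apart; one definition serves both members: right-hand side less left-hand side, taken between the separate, relaxed molecules of the two sides.

In the gas phase the 3-furyl member shows a reaction energy of 12.6 kcal/mol, the cyanomethyl member one of 16.0 kcal/mol: a difference of 3.4 kcal/mol, and the 3-furyl member lies lower.

In a conductor-like polarizable continuum model of toluene, 11.7 kcal/mol is computed as the reaction energy of the 3-furyl member, 15.6 kcal/mol as that of the cyanomethyl member; the two differ by 3.9 kcal/mol, with the 3-furyl member the lower.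

The difference, the cyanomethyl member's reaction energy less the 3-furyl member's, is what a formal exchange would cost or give: the cyanomethyl member's reaction forwards together with the 3-furyl member's backwards.

From the gas phase to the conductor-like model of toluene, -0.9 kcal/mol is the shift of the 3-furyl member's reaction energy and -0.4 kcal/mol that of the cyanomethyl member's; the difference was +3.4 kcal/mol and becomes +3.9 kcal/mol: a change of 0.5 kcal/mol.

For 124 counted pairs from 141 reactions of the class, signs aside, the median is 0.8 kcal/mol for a reaction energy's shift and 0.3 kcal/mol for a difference's change, and 0.6 kcal/mol bounds the change in eight pairs out of ten; a lower member is named in the gas phase in 96 pairs; in the conductor-like model of toluene that member stays lower in 90, gives way in none, and the call is too close in 6; the pairs counted for the class include this pair.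

Given a further pair from this class, take the difference as it stands in the gas phase and use that value in the conductor-like model of toluene: eight pairs out of ten stay within 0.6 kcal/mol; the lower member stays the lower in 90 of 96 pairs that can be ranked; a difference changes by 0.3 kcal/mol in the median, a reaction energy on its own shifts by 0.8 kcal/mol: at least twice as much; whether the continuum model is right in itself, these counts do not say.

The rule, applied to this pair, misses by 0.5 kcal/mol, within the 0.6 kcal/mol allowed; the 3-furyl member stays the lower member, in the gas phase and in the conductor-like model of toluene.

How often such an estimate holds was counted on some computed cases of the class; for further cases it may hold less often.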